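`[C@@H:10]1([OH:1])[C@H:9]([C@@H:4]([C@H:2]([N:6]([CH2:5]CCCCCn2c3ccccc3oc2=O)[CH2:7]1)[CH2:8]O)[OH:11])[OH:3]`

Look first at what surrounds the ring: a hydroxymethyl arm on C2, hydroxyl groups on C4, C9 and C10, and a plain carbon chain on N6 that runs out through C5 to the nitrogen of a fused benzoxazolone, a benzene ring joined to a cyclic carbamate.

`[C@@H:10]1([OH:1])[C@H:9]([C@@H:4]([C@H:2]([N:6]([CH2:5]CCCCCn2c3ccccc3oc2=O)[CH2:7]1)[CH2:8]O)[OH:11])[OH:3]`

The moving part is the ring itself, C7-C10-C9-C4-C2-N6, with N6 bonded back to C7. The motion is a piperidine ring moving out of its chair. In the chair, O1 on C10 is equatorial, O3 on C9 is equatorial, O11 on C4 is equatorial, C8 on C2 is equatorial and C5 on N6 is equatorial. The origin of the geometries and energies is OrbMol v2 (a neural network potential).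

Working from the drawing and the motion alone, the forecaster saw a chair with every group equatorial and no axial crowding to release, so leaving it ought to cost about what a plain ring with one nitrogen pays, both to reach the half-chair-like crest and to settle in the twist-boat. The hydroxyls on C10, C9 and C4 appeared to form a weak chain of neighbouring hydrogen bonds in the chair, with the oxygen on C8 also reaching O11. Passing the crest forced the torsions around C9 and C4 toward eclipsing, which stretched that chain and, in the forecaster's view, added a little to the barrier. In the gas phase the twist-boat seemed able to bring O1 and O11, or the hydroxyl on C8 and a ring oxygen, into a shorter cross-ring hydrogen bond, and the nitrogen lone pair might also accept a hydroxyl proton. That recovery placed the end point near the parent value or slightly above it, not far higher. The groups on N6 and C2 sat side by side with some gauche strain in the chair, which twisting eased slightly, while the chain on C5 and the distant fused group were judged spectators that could fold and add small noise. On those reasons the forecaster committed to a barrier and an end point close to those of the parent ring.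

Now the calculation. The two minima are a chair and a twist-boat. Barriers count from the starting minimum, as gas-phase electronic energy, save where noted. The calculation gave a barrier of 9.9 kcal/mol in electronic energy and a free energy barrier of 9.7 kcal/mol at 298 K (Grimme's treatment of low modes). One initial conformer lies behind the barrier. The guess for the barrier in electronic energy, 10.8 kcal/mol, proved 0.9 kcal/mol too high. Counted from the start, the final form is 5.9 kcal/mol higher in electronic energy. For the end minus the start in electronic energy the guess stood at 6.0 kcal/mol, 0.1 kcal/mol too high. In free energy at 298 K the end lies at 5.5 kcal/mol against the start. The path also carries a return barrier of 4.0 kcal/mol in electronic energy. The potential mimics ωB97M-V with def2-TZVPD. Two readings of the ring's geometry follow the same path. At the transition state the total pucker of the ring comes to 0.60 Å; it is 0.59 Å in the chair and 0.74 Å in the twist-boat. In the chair the total of the bond angles around N6 is about 335°, at the transition state 347°, in the twist-boat about 340°. The step ends short of the opposite chair, which was not computed.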